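`COc1ccc([C:6]2=[CH:3][O:9][C@@H:2]2C)cc1`

C6 carries a methoxyphenyl group, with the methoxy group opposite the point of attachment on the benzene ring. C3, next to it, carries one hydrogen, and C2 carries a methyl group and one hydrogen. O9 links C3 to C2, and C2 is bonded back to C6, so these four atoms make a ring with a double bond between C6 and C3. The step as drawn is `COc1ccc([C:6]2=[CH:3][O:9][C@@H:2]2C)cc1>>COc1ccc(/[C:6]([CH:3]=[O:9])=[CH:2]\C)cc1`.

As drawn, from left to right, this step is a four-electron ring opening of a 2H-oxete. Which bonds change can be read from the two sides. O9-C2 breaks. O9-C3 rises to a double bond, C6-C2 rises to a double bond, and C3-C6 drops to a single bond. The methoxyphenyl group stays on C6, which now also holds the aldehyde group made of C3 and O9, while the methyl group stays on C2.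

How high is the saddle point between these two structures, and what does the energy between the two sides come to? The saddle point and the minima on both sides were optimised at B3LYP-D3(BJ)/def2-SVP in the gas phase. Unless something else is named, an energy here is an electronic energy at B3LYP-D3(BJ)/def2-SVP in the gas phase, and a barrier is counted from the reactant at its lowest located minimum. For the saddle point, the calculation arrives at a 23.8 kcal/mol barrier in electronic energy above the reactant at its lowest located minimum at B3LYP-D3(BJ)/def2-SVP in the gas phase. For the two sides, it has a reaction energy in electronic energy between the separate, relaxed molecules of the two sides at B3LYP-D3(BJ)/def2-SVP in the gas phase that comes to -24.8 kcal/mol.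

What does a single point on those structures give at another level? Take M06-2X/6-311+G(d,p). Here the saddle point comes with a 28.9 kcal/mol barrier in electronic energy above the reactant at its lowest located minimum at M06-2X/6-311+G(d,p)//B3LYP-D3(BJ)/def2-SVP in the gas phase. In electronic energy in the gas phase, the change from B3LYP-D3(BJ)/def2-SVP to M06-2X/6-311+G(d,p)//B3LYP-D3(BJ)/def2-SVP raises the barrier, counted from the reactant at its lowest located minimum, by 5.1 kcal/mol. The two sides are separated by a reaction energy in electronic energy between the separate, relaxed molecules of the two sides at M06-2X/6-311+G(d,p)//B3LYP-D3(BJ)/def2-SVP in the gas phase that comes to -23.1 kcal/mol.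

What, then, of ωB97M-V/def2-TZVP? The single points yield a 26.6 kcal/mol barrier in electronic energy above the reactant at its lowest located minimum at ωB97M-V/def2-TZVP//B3LYP-D3(BJ)/def2-SVP in the gas phase. In electronic energy in the gas phase, the change from B3LYP-D3(BJ)/def2-SVP to ωB97M-V/def2-TZVP//B3LYP-D3(BJ)/def2-SVP raises the barrier, counted from the reactant at its lowest located minimum, by 2.8 kcal/mol. Between the two sides the calculation has a reaction energy in electronic energy between the separate, relaxed molecules of the two sides at ωB97M-V/def2-TZVP//B3LYP-D3(BJ)/def2-SVP in the gas phase that comes to -22.7 kcal/mol.

And ωB97X-D/def2-TZVP, with its own name close to the one before it? Its single points yield a 26.9 kcal/mol barrier in electronic energy above the reactant at its lowest located minimum at ωB97X-D/def2-TZVP//B3LYP-D3(BJ)/def2-SVP in the gas phase. In electronic energy in the gas phase, the change from B3LYP-D3(BJ)/def2-SVP to ωB97X-D/def2-TZVP//B3LYP-D3(BJ)/def2-SVP raises the barrier, counted from the reactant at its lowest located minimum, by 3.1 kcal/mol. For the two sides, the computed value is a reaction energy in electronic energy between the separate, relaxed molecules of the two sides at ωB97X-D/def2-TZVP//B3LYP-D3(BJ)/def2-SVP in the gas phase that comes to -22.5 kcal/mol.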